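How high is the barrier when the trifluoromethyl radical adds to this ring, and how long is the new bond at the transition state?

Let us begin with a blind forecast. The forecaster could see the structures, the bonds that change, the level, the medium and the question, and it could see no number of the calculation. The reaction before it was `[c:4]12[cH:8][cH:5]c(-c3ccc(cc3)OC)cc1C(=O)C(N2)=O.F[C:9](F)F>>C1(=O)C2=CC(=[CH:5][C@H:8]([C:4]2NC1=O)[C:9](F)(F)F)c1ccc(OC)cc1`.

Read the substrate first. It has a six-membered ring fused to a five-membered ring that holds a nitrogen and two carbonyl groups. C4 is a ring-fusion carbon and bears that nitrogen. C8 is its neighbour, with one hydrogen, and C5 is the next carbon round the ring. A methoxyphenyl group is bonded to the ring carbon beside C5. In the product the new bond C8-C9 joins C8 to the trifluoromethyl group, and C8-C4 and C5-C8 are drawn as single bonds.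

The step is an attack of a small carbon radical at a carbon of a six-membered aromatic ring.

The forecaster reasoned that the radical was pyramidal, reactive and strongly electrophilic. It concluded that such a radical should add to an aromatic ring easily. It judged that the new bond would be strong enough to make the step clearly exothermic. That should mean an early transition state, with the forming C8-C9 bond long. The forecaster argued that the amide nitrogen on C4 would feed electron density into the ring and favour attack at C8, and that the two carbonyl groups would reduce the ring's appeal only slightly. Long-range attraction between the partners should also lower the saddle point. The forecaster concluded with one guess for the barrier and one for C8-C9 in the transition state.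

Now for the calculation. Behind both geometries and energies stands a neural network potential, OrbMol v2. One convention comes next: the zero is the isolated molecules, in gas-phase electronic energy.

The addition of the radical to C8 has a 2.9 kcal/mol barrier. The blind guess of 3.0 kcal/mol for the barrier was 0.1 kcal/mol too high. The step as a whole comes with a -25.5 kcal/mol reaction energy between the isolated, relaxed molecules of both sides. The path was traced from one initial conformer.

Next, look at the ring around the attacked carbon. The bond to the nitrogen-bearing carbon gives C8-C4 measuring 1.38 Å at the reactant end, a C8-C4 distance of 1.40 Å at the transition state and a C8-C4 distance of 1.49 Å at the product end of the path. The bond on the other side gives C5-C8 of length 1.39 Å at the reactant end of the path, a C5-C8 distance of 1.41 Å in the transition structure and a C5-C8 distance of 1.51 Å at the path's end.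

The final thing to read is the new bond. The computation finds C8-C9 measuring 1.53 Å at the end of the path and a C8-C9 distance of 2.23 Å in the transition structure. The forecast of 2.32 Å for C8-C9 lay 0.09 Å too long. The potential imitates ωB97M-V with def2-TZVPD. A fit to DFT on steps of this kind raised the energy of the separated reactants by four tenths of a kcal/mol.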